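`C=[CH:6][CH2:5][NH:1]CO`

What sits at the reacting atoms as drawn? C6 is the inner carbon of a vinyl group, with a methylene end beyond it. C5 is the methylene carbon between C6 and N1, and H5 is one of its two hydrogens. N1 is an amine nitrogen that bears one hydrogen and a hydroxymethyl group. The reaction as drawn is `C=[CH:6][CH2:5][NH:1]CO>>[H]/[C-:5]=[NH+:1]/CO.C=[CH2:6]`. A carbon-hydrogen bond forms, a carbon-carbon bond breaks, a carbon-hydrogen bond breaks and a carbon-nitrogen single bond becomes a double bond: this step and the other members of its class, steps that start from one molecule, taken from two public data sets and computed anew, share this pattern of bonds. In the steps of one class the same bonds change and the same ones share an atom; the members have at most 10 non-hydrogen atoms.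

Which bonds change between the named atoms? H5 moves from C5 to C6: the C5-H5 bond breaks and the C6-H5 bond forms. The C5-C6 bond breaks in the same step, and one molecule becomes two.

What comes away from the vinyl side? The two vinyl carbons leave as ethene, in which C6 now bears two hydrogens, the former H5 among them.

What is new in the other product? C5-N1 rises to a double bond. C5 now bears a single hydrogen and a formal negative charge, and N1 bears a formal positive charge.

Which atoms form the ring at the saddle point? There C5, C6 and H5 form a ring of three atoms, and N1 lies outside it.

Gas phase, electronic energies, barriers from the minimum at the reactant end of the path; the geometries come from B3LYP-D3(BJ)/def2-SVP.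

76.5 kcal/mol at B3LYP/def2-SVP, 76.7 kcal/mol at B3LYP-D3(BJ)/def2-SVP: this step's barrier moves by +0.2 kcal/mol between the two. The class's own record, 94 steps computed alike: a median move of 0.0 kcal/mol, eight of ten from -0.5 kcal/mol to +0.4 kcal/mol: this step lies inside that span. In the median the class hardly moves, by 0.0 kcal/mol: what matters is the allowance; for a next step of this class computed alike, add the class's median to its barrier at B3LYP/def2-SVP and allow 0.5 kcal/mol either way for the barrier at B3LYP-D3(BJ)/def2-SVP: in the class itself that held for eight of ten or more of the steps. Left as it stands, this step's 76.5 kcal/mol at B3LYP/def2-SVP lies 0.2 kcal/mol from its barrier at B3LYP-D3(BJ)/def2-SVP; with the median added the sum reads 76.5 kcal/mol and misses by 0.2 kcal/mol: within the allowance. This step belongs to the 94 steps counted.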